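At the reactant end of the path, before any bond has started to change, there are two separate molecules. The reaction as drawn is `CC[C:2]#[N+:8][CH2-:6].C[C:7]#[C:1]c1ccccc1Cl>>CC[C:2]1=[N:8][CH2:6][C:7](C)=[C:1]1c1ccccc1Cl`. One of the two molecules, `[CH2-:6][N+:8]#[C:2]CC`, has an ethyl group on C2, and C2 is triple-bonded to N8, which bears the formal positive charge. N8 is joined to C6, a methylene end with the formal negative charge. The other molecule, `C[C:7]#[C:1]c1ccccc1Cl`, has a triple bond between C7 and C1. C7 carries a methyl group, and C1 carries a phenyl ring with a chlorine in the ortho position.

As drawn, from left to right, this step is a 1,3-dipolar cycloaddition of a nitrile ylide to an alkyne.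

Two bonds form, C2-C1 and C6-C7, so C2 and C6 of one molecule are tied to C1 and C7 of the other. C1-C7 is drawn triple on the left and double on the right. On the right, C2 has its ethyl group and a double bond to N8, N8 has a single bond to C6, and C6 is joined to C7, which has its methyl group. C1 has its chlorophenyl ring and is joined to C2. The product as drawn holds a five-membered ring and carries no formal charge.

The drawing leaves three things open: the place of the transition state on the path, the height of the barrier, and the positions of the four carbon atoms on the way.

Where does the transition state lie? The transition state lies at 27% of the stretch of the path in which the bonds change. The bond orders are of Wiberg's kind, in the IAO basis. For C2-C1 and C6-C7, the two forming bonds have made 18% of their change in bond order at the transition state, on average: by that measure (under 40% early, over 60% late) it is early; where it lies on the way, in per cent of the stretch, is another measure. The path runs in one stage.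

Unless something else is named, barriers are counted from the complex of the two partners and given in electronic energy, in the gas phase, at B3LYP-D3(BJ)/def2-SVP. How high is the barrier? The calculation gives a 12.6 kcal/mol barrier at B3LYP-D3(BJ)/def2-SVP in the gas phase, in electronic energy, above the complex of the two partners. Beside it stands a 13.6 kcal/mol barrier at ωB97M-V/def2-TZVP//B3LYP-D3(BJ)/def2-SVP in the gas phase, in electronic energy, above the complex of the two partners.

At which distances do C2 and C1, and C6 and C7, stand on the climb? The point at 26% of the stretch of the path in which the bonds change has an electronic energy at B3LYP-D3(BJ)/def2-SVP in the gas phase of 12.6 kcal/mol above the complex of the two partners, with 2.50 Å for C2-C1 (bond order 0.15), 2.48 Å for C6-C7 (0.21).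

Beyond the barrier, C2-C1 and C6-C7 are again the bonds to look at. The point at 75% of that stretch has an energy of -29.5 kcal/mol, with 2.00 Å for C2-C1 (bond order 0.72), 1.70 Å for C6-C7 (0.89).

The path goes on beyond the point at 75% of that stretch: the energy there is still 52.9 kcal/mol above the minimum at the product end of the path. The step carries a reaction energy of -82.4 kcal/mol at B3LYP-D3(BJ)/def2-SVP in the gas phase, in electronic energy, between the minima at the two ends of the path. On the same geometries the more reliable ωB97M-V/def2-TZVP gives this step a reaction energy of -89.4 kcal/mol.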